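`C[NH:4][C@H:8](C)/[N:3]=[CH:7]/N`

C8 carries a methyl group, a hydrogen and the methylamino nitrogen N4, and a single bond joins it to N3. N3 is double-bonded to C7, which carries a primary amino group and a hydrogen. The reaction as drawn is `C[NH:4][C@H:8](C)/[N:3]=[CH:7]/N>>C[NH:4][C@H:7](N)/[N:3]=[CH:8]\C`. In the product C7 carries both the amino group and N4, and C8 keeps its methyl group and its hydrogen.

Which bonds change? N4-C7 forms and C8-N4 breaks. C7-N3 drops to a single bond and C8-N3 rises to a double bond. At the transition state the reacting atoms form a ring of four atoms.

What might one expect from these structures? The forecaster reasoned that a shift through so tight a ring would be orbitally awkward. From the structures one would expect C8-N4 to stretch first, leaving a positive charge spread over C8, N3 and C7. The forecaster thought the amino group on C7 and the methyl group on C8 would help hold that charge. N4 should then swing toward C7 and close the new bond. The forecaster pictured a path in two stages, an ion-pair-like stretch followed by recombination. The forecaster judged the two ends close in energy and concluded that the transition state would be central. The forecaster reasoned that a four-membered shift would demand charge separation and that this would set the height of the barrier.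

Now the calculation. What follows is electronic energy at B3LYP-D3(BJ)/def2-SVP in the gas phase wherever nothing else is named, with each barrier counted from the minimum at the reactant end of the path. Also, by bond order is meant the Wiberg bond order in the IAO basis.

The bonds to watch are N4-C7 and C8-N4. At 49% of the stretch of the path in which the bonds change the electronic energy at B3LYP-D3(BJ)/def2-SVP in the gas phase is 60.2 kcal/mol above the minimum at the reactant end of the path, with N4-C7 at 1.72 Å (bond order 0.63), C8-N4 at 1.75 Å (0.69).

Where does the transition state lie? The transition state lies at 56% of the stretch of the path in which the bonds change. The blind forecast that the transition state would be central holds: judged by how far the bond changes have come, the transition state is central.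

How high is that saddle point? The calculation finds a barrier in electronic energy above the minimum at the reactant end of the path at B3LYP-D3(BJ)/def2-SVP in the gas phase that comes to 61.2 kcal/mol. Beside it stands a barrier in electronic energy above the minimum at the reactant end of the path at ωB97M-V/def2-TZVP//B3LYP-D3(BJ)/def2-SVP in the gas phase that comes to 60.4 kcal/mol. The blind forecast of 36.0 kcal/mol for the barrier in electronic energy above the minimum at the reactant end of the path at B3LYP-D3(BJ)/def2-SVP in the gas phase came out 25.2 kcal/mol too low.

Do N4-C7 and C8-N4 change together or one after the other? The blind forecast that C8-N4 would change before N4-C7 along the path does not hold: along the path N4-C7 changes before C8-N4. N4-C7 reaches half of its change at 37% of the stretch of the path in which the bonds change, and C8-N4 reaches half of its change at 60% of that stretch. N4-C7 is further along than C8-N4 at the transition state.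

How many stages does the path have? The blind forecast that the path would run in two stages does not hold: the path has a single stage.

Back to N4-C7 and C8-N4. At 77% of the stretch of the path in which the bonds change the electronic energy at B3LYP-D3(BJ)/def2-SVP in the gas phase is 53.8 kcal/mol above the minimum at the reactant end of the path, with N4-C7 at 1.60 Å (bond order 0.84), C8-N4 at 2.07 Å (0.26). The point at 77% of that stretch is not the path's end: its energy stands 43.9 kcal/mol above the minimum at the product end of the path. The step has a reaction energy of 9.9 kcal/mol in electronic energy between the minima at the two ends of the path at B3LYP-D3(BJ)/def2-SVP in the gas phase. At this level the two ends lie further apart in energy than the forecaster judged, with the product end higher.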